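`O=c1o[cH:5][c:3](C(F)(F)F)[cH:4][cH:1]1.O=[N+]([O-])c1ccc([C:6]#[CH:8])cc1>>O=C1O[C@H:5]2[C:3](C(F)(F)F)=[CH:4][C@@H:1]1[C:6](c1ccc([N+](=O)[O-])cc1)=[CH:8]2`

`O=c1o[cH:5][c:3](C(F)(F)F)[cH:4][cH:1]1.CC(C)(C)[C:6]#[CH:8]>>CC(C)(C)[C:6]1=[CH:8][C@H:5]2OC(=O)[C@@H:1]1[CH:4]=[C:3]2C(F)(F)F`

The two reactions shown share their class: either one, taken from left to right as drawn, is a Diels-Alder reaction of a 2-pyrone with an alkyne.

One group separates the two reactions: the 4-nitrophenyl member has a 4-nitrophenyl group on C6 of the alkyne, the tert-butyl member a tert-butyl group on that carbon. The left-hand side of each holds two molecules. One is the pyrone, a six-membered ring made up of the ring oxygen, the carbonyl carbon and C1, C4, C3 and C5, with a trifluoromethyl group on C3. The other is the terminal alkyne, in which C6 is triple-bonded to C8 and C8 bears a hydrogen. The right-hand side of each holds one molecule, a bridged bicyclic lactone whose rings are all six-membered. For both members, the right-hand side has two new bonds, C1-C6 and C5-C8, and no bond between two atoms is gone. In the drawing, C1-C4 and C3-C5 each drop to a single bond, C4-C3 rises to a double bond, and C6-C8 drops from a triple to a double bond. The changed group stands directly on C6 on both sides, and so on an atom of the new bond C1-C6. On the right-hand side, C6 is a ring carbon double-bonded to C8. In the 4-nitrophenyl member, the nitro group stands on the benzene ring para to the bond to C6.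

Lower means further towards the negative; at 1.0 kcal/mol or less apart, two reaction energies are too close to call; the reaction energies compared are electronic ones, for the gas phase; the same structures, those optimised at B3LYP-D3(BJ)/def2-SVP, are used at both levels; one definition serves both members: right-hand side less left-hand side, taken between the separate, relaxed molecules of the two sides.

At M06-2X/def2-TZVP, -34.9 kcal/mol is computed as the reaction energy of the 4-nitrophenyl member, -36.4 kcal/mol as that of the tert-butyl member: a difference of 1.5 kcal/mol, and the tert-butyl member lies lower.

At ωB97M-V/def2-TZVP the 4-nitrophenyl member shows a reaction energy of -40.1 kcal/mol, the tert-butyl member one of -41.5 kcal/mol; the two differ by 1.4 kcal/mol, with the tert-butyl member the lower.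

On paper, the tert-butyl member's reaction forwards and the 4-nitrophenyl member's backwards add up to an exchange, whose energy is the tert-butyl member's reaction energy less the 4-nitrophenyl member's.

Between M06-2X/def2-TZVP and ωB97M-V/def2-TZVP the shifts in reaction energy are -5.2 kcal/mol for the 4-nitrophenyl member, -5.1 kcal/mol for the tert-butyl member; with its sign, the difference is -1.5 kcal/mol before and -1.4 kcal/mol after the change, 0.1 kcal/mol apart.

From 315 reactions of this class 533 pairs were formed and counted: the median sizes are 4.8 kcal/mol for the shift of a reaction energy and 0.5 kcal/mol for the change of a difference; in eight pairs out of ten the change stays at 0.8 kcal/mol or less; ranking is possible at M06-2X/def2-TZVP for 421 pairs: at ωB97M-V/def2-TZVP the ranking comes out the same in 389, opposite in none, too close to call in 32; this pair is part of that count.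

Looking ahead to the next pair of this class, the difference at ωB97M-V/def2-TZVP can be put equal to the one at M06-2X/def2-TZVP, a rule that is off by 0.8 kcal/mol or less eight times out of ten; the lower member stays the lower in 389 of 421 pairs that can be ranked; one reaction energy alone shifts by 4.8 kcal/mol in the median, at least double the 0.5 kcal/mol of a difference; agreement between the two settings is counted; the accuracy of either level is a separate matter.

In this pair the difference changes by 0.1 kcal/mol, within the rule's 0.8 kcal/mol; and the tert-butyl member keeps the lower reaction energy from M06-2X/def2-TZVP to ωB97M-V/def2-TZVP.

How often such an estimate holds was counted on some computed cases of the class; for further cases it may hold less often.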